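The bonds to be made and broken are read from `CC(C)[N:2]([CH:7]=[O:6])[Si:8](C)(C)C>>CC(C)/[N:2]=[CH:7]/[O:6][Si:8](C)(C)C`: Si8-O6 is new on the product side, and Si8-N2 is gone. As drawn, from left to right, this step is a 1,3-shift of a silyl group from nitrogen to oxygen. The molecule on the left is a formamide in which N2 carries three groups and no hydrogen: an isopropyl group, joined through the carbon that bears its two methyl groups; a trimethylsilyl group, joined through Si8; and the formyl carbon C7. C7 bears one hydrogen and is drawn with a double bond to O6, which has no other partner. The molecule on the right is a silyl imidate with the same atoms, and neither side contains a ring. In it N2 has two partners, the isopropyl group and C7, and N2-C7 rises to a double bond. C7-O6 drops to a single bond. O6 now links C7 to Si8. No atom of either molecule is drawn with a formal charge. Electronic energies in the gas phase are used throughout; reaction energies are differences between the reactant and the product, each at its lowest located minimum; one set of geometries, optimised at B3LYP-D3(BJ)/def2-SVP, serves both levels. This step's reaction energy is 1.7 kcal/mol at B3LYP-D3(BJ)/def2-SVP and -0.1 kcal/mol at B3LYP-D3(BJ)/def2-TZVP; the shift is -1.8 kcal/mol; so the reaction energy changes sign with the level. Over 198 counted steps of this class, the shift has a median of -1.7 kcal/mol, eight of ten from -2.3 kcal/mol to -1.5 kcal/mol; among those counted, this step lies inside that span. On a further step of the class, the class's rule gives that step's reaction energy at B3LYP-D3(BJ)/def2-TZVP as the one at B3LYP-D3(BJ)/def2-SVP less 1.7 kcal/mol, allowing 0.6 kcal/mol, as far as that span reaches from the median; it is the shift's spread that the margin measures: how near either level comes to the true value is another matter. For this step the rule yields 1.7 kcal/mol less 1.7 kcal/mol, that is 0.0 kcal/mol; at B3LYP-D3(BJ)/def2-TZVP the calculation gives -0.1 kcal/mol; the difference, 0.1 kcal/mol, is inside the margin.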